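`CC(C)/[CH:3]=[S+:7]/[O-:1].C1CC([CH:6]=[CH2:9])C1>>CC(C)[C@H:3]1[S:7][O:1][CH2:9][C@@H:6]1C1CCC1`

`CC(C)/[CH:3]=[S+:7]/[O-:1].CNC(=O)[CH:6]=[CH2:9]>>CNC(=O)[C@@H:6]1[C@@H:3](C(C)C)[S:7][O:1][CH2:9]1`

One class holds both reactions shown: taken from left to right as drawn, either one is a 1,3-dipolar cycloaddition of a sulfine (a thiocarbonyl oxide) to an alkene.

The cyclobutyl member and the methylcarbamoyl member differ in one group: the group on C6 is a cyclobutyl ring in the former and a methylcarbamoyl group, bound through its carbonyl carbon, in the latter. On the left-hand side of each reaction stand two separate molecules. One is the sulfine, common to both members: C3, bearing an isopropyl group and a hydrogen, is double-bonded to S7, and S7 is bonded to O1, with a formal positive charge on S7 and a formal negative charge on O1. The other is a terminal alkene with the double bond C6-C9, where C9 is a methylene end and C6 carries the varied group. On the right-hand side of each reaction stands one molecule, a five-membered ring of C3, S7, O1, C9 and C6, free of formal charges. Two bonds are new there: C3-C6 forms between the sulfine carbon and C6, and O1-C9 forms between the oxygen and the methylene end. C3-S7 drops to a single bond, and C6-C9 drops to a single bond. The changed group stands directly on C6, an atom whose bonds change, on both sides of the reaction; on the right-hand side C6 is a ring atom bonded to C3 and C9.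

A difference of 1.0 kcal/mol or less is too close to call; above that, the lower reaction energy is the more negative or less positive one; at neither level is a structure relaxed again: reactants and products stand as optimised at B3LYP-D3(BJ)/def2-SVP; both reaction energies are defined alike: the difference between the separate, relaxed molecules of the two sides, with the left-hand side subtracted; gas phase and electronic energy are common to the four reaction energies. The reaction energies at B3LYP-D3(BJ)/def2-SVP are -45.0 kcal/mol (the cyclobutyl member) and -46.7 kcal/mol (the methylcarbamoyl member): a difference of 1.7 kcal/mol, and the methylcarbamoyl member lies lower. At B3LYP-D3(BJ)/def2-TZVP, -26.7 kcal/mol is computed as the reaction energy of the cyclobutyl member, -27.8 kcal/mol as that of the methylcarbamoyl member, so that the methylcarbamoyl member lies 1.1 kcal/mol lower. The difference, the methylcarbamoyl member's reaction energy less the cyclobutyl member's, is what a formal exchange would cost or give: the methylcarbamoyl member's reaction forwards together with the cyclobutyl member's backwards. The cyclobutyl member's reaction energy shifts by +18.3 kcal/mol between B3LYP-D3(BJ)/def2-SVP and B3LYP-D3(BJ)/def2-TZVP; the methylcarbamoyl member's shifts by +18.9 kcal/mol; with its sign, the difference is -1.7 kcal/mol before and -1.1 kcal/mol after the change, 0.6 kcal/mol apart. From 376 reactions of this class 480 pairs were formed and counted: the median sizes are 18.3 kcal/mol for the shift of a reaction energy and 0.6 kcal/mol for the change of a difference; in eight pairs out of ten the change stays at 1.5 kcal/mol or less; for the 374 pairs that can be ranked at B3LYP-D3(BJ)/def2-SVP, the ranking at B3LYP-D3(BJ)/def2-TZVP is the same in 329, reversed in 2 and too close to call in 43; this pair is part of that count. Given a further pair from this class, the difference at B3LYP-D3(BJ)/def2-TZVP can be put equal to the one at B3LYP-D3(BJ)/def2-SVP, a rule that is off by 1.5 kcal/mol or less eight times out of ten; of the 374 ranked pairs the ranking survives in 329; the 0.6 kcal/mol of a difference compares with 18.3 kcal/mol for a reaction energy on its own: at least double; the accuracy of either level is not what these counts test. Held against that rule, this pair's difference changes by 0.6 kcal/mol, within the rule's 1.5 kcal/mol; the methylcarbamoyl member stays the lower member, at B3LYP-D3(BJ)/def2-SVP and at B3LYP-D3(BJ)/def2-TZVP.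

How often such an estimate holds was counted on some computed cases of the class; for further cases it may hold less often.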